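`CC[CH:5]=[N+:4]=[N-:8].CC(=O)OC[C:1]#[C:2]C`

Look at the ring of five atoms in which the bonds change: C5, N4, N8, C2 and C1. Here is the reaction as drawn, and I want you to read it from left to right: `CC[CH:5]=[N+:4]=[N-:8].CC(=O)OC[C:1]#[C:2]C>>CC[C@H:5]1[N:4]=[N:8][C:2](C)=[C:1]1COC(C)=O`.

The step drawn here, read from left to right, is a 1,3-dipolar cycloaddition of a diazo compound to an alkyne.

Take the left side apart with me. What does the diazo compound bring? A chain of three atoms, C5, N4 and N8, with a positive formal charge on N4 and a negative one on N8. C5 carries an ethyl group and one hydrogen. And what does the alkyne bring? The triple bond C1-C2, with a methyl group on C2 and, on C1, a methylene group carrying the acetate ester.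

Now the right side. Two bonds form, C5-C1 and N8-C2, and a five-membered ring closes. C5-N4 drops to a single bond. C1-C2, a triple bond on the left, is a double bond on the right. Both formal charges are gone, and C5 now has four different neighbours: hydrogen, the ethyl group, N4 and C1.

So what is still open for you? Drawings alone leave three things unsettled: where the transition state lies, how high it stands, and how far the forming bonds have come there. We need two conventions for the numbers. Unless something else is named, an energy here is an electronic energy at B3LYP-D3(BJ)/def2-SVP in the gas phase and a barrier is counted from the complex of the two partners. By bond order is meant the Wiberg bond order in the IAO basis, by charge the IAO charge.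

Put your eye on the two pairs of atoms that must join, C5 with C1 and N8 with C2. 1% of the way along the stretch of the path in which the bonds change, the electronic energy at B3LYP-D3(BJ)/def2-SVP in the gas phase lies 9.8 kcal/mol above the complex of the two partners; C5-C1 measures 2.67 Å (bond order 0.06), N8-C2 measures 2.65 Å (0.05).

Where does the transition state lie? The transition state is reached at 32% of the stretch of the path in which the bonds change.

How high does it stand? In the calculation, the climb comes to a barrier of 17.1 kcal/mol at B3LYP-D3(BJ)/def2-SVP in the gas phase, in electronic energy, above the complex of the two partners. Right beside it stands a barrier of 19.0 kcal/mol at ωB97M-V/def2-TZVP//B3LYP-D3(BJ)/def2-SVP in the gas phase, in electronic energy, above the complex of the two partners.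

How far have the forming bonds come by then? The two forming bonds have made 25% of their change in bond order at the transition state, on average: by that measure (under 40% early, over 60% late) it is early; where it lies on the way, in per cent of the stretch, is another measure. The path has a single stage.

Return now to C5-C1 and N8-C2. 74% of the way along the stretch of the path in which the bonds change, the electronic energy at B3LYP-D3(BJ)/def2-SVP in the gas phase lies 13.4 kcal/mol below the complex of the two partners; C5-C1 measures 1.74 Å (bond order 0.85), N8-C2 measures 1.89 Å (0.74).

From the point at 74% of that stretch the energy has 37.6 kcal/mol yet to fall to the minimum at the product end of the path. The whole step has a -51.0 kcal/mol reaction energy at B3LYP-D3(BJ)/def2-SVP in the gas phase, in electronic energy, between the minima at the two ends of the path.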